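`O=CC[NH:7][CH:9]=O`

Student: Can you take me through how this molecule gives off a hydrogen molecule, and what barrier that step has?

Tutor: Start with the ring of four reacting atoms at the saddle point, N7, C9, H9 and H7, and find those atoms in the reaction as drawn: `O=CC[NH:7][CH:9]=O>>[H][H].O=CC[N:7]=[C:9]=O`. A hydrogen-hydrogen bond forms, a carbon-hydrogen bond breaks, a hydrogen-nitrogen bond breaks and a carbon-nitrogen single bond becomes a double bond: this pattern the step shares with the other members of its class, steps that start from one molecule, all from two public data sets, all recomputed at one level. For the class it counts which bonds change and which of them share an atom, nothing else in the molecule; no member has more than 8 non-hydrogen atoms.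

Now read the reactant, `O=CC[NH:7][CH:9]=O`, from one end to the other. It is an open chain of six non-hydrogen atoms. At one end stands an aldehyde group, whose carbon is joined to a methylene carbon. That methylene carbon is joined to N7, and N7 is joined to C9, the carbon of a formyl group. The nitrogen has three neighbours: the methylene carbon, C9 and H7. C9 also has three: N7, its double-bonded oxygen and H9. The two hydrogens stand on neighbouring atoms. Both of them leave in this step: N7-H7 breaks and C9-H9 breaks. H7-H9 forms, and those two atoms depart as `[H][H]`. N7-C9 rises to a double bond. The other product, `O=[C:9]=[N:7]CC=O`, holds the new isocyanate group: C9 now bears two double bonds, one to N7 and one to its oxygen, and N7 bears the methylene carbon and C9.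

The two barriers told here count from the minimum at the reactant end of the path; in this class one molecule passes through the saddle point; all at B3LYP-D3(BJ)/def2-SVP, geometries and harmonic frequencies too, as an ideal gas at 298.15 K and 1 atm. Three terms lead from the electronic barrier to the free energy of activation: zero-point energy, thermal enthalpy, and minus the temperature times the entropy, each as a change. This step has an electronic barrier of 84.1 kcal/mol; in free energy it stands at 77.5 kcal/mol: a correction of -6.6 kcal/mol. In the 50 steps counted for this class the median correction is -7.0 kcal/mol, four in five from -8.6 kcal/mol to -6.2 kcal/mol; this step's correction lies inside that range. An estimate for a further step of the class: its electronic barrier with 7.0 kcal/mol taken off, give or take 1.6 kcal/mol; at least four counted steps in five bear that out. 84.1 kcal/mol less 7.0 kcal/mol leaves 77.1 kcal/mol; computed: 77.5 kcal/mol; the gap, 0.4 kcal/mol, lies inside the margin.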